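`C[CH:7]=[C:1]=O.C1CC([CH:3]=[O:6])C1>>C[C@@H:7]1[C:1](=O)[O:6][C@H:3]1C1CCC1`

`O=[C:1]=[CH:7]F.C1CC([CH:3]=[O:6])C1>>O=[C:1]1[C@H:7](F)[C@@H:3](C2CCC2)[O:6]1`

Taken from left to right as drawn, each of the two reactions is a [2+2] cycloaddition of a ketene with a carbonyl compound to a beta-lactone.

The one change between the two structures is the group on C7: a methyl group in the methyl member, a fluorine atom in the fluoro member. On the left-hand side of each reaction stand two molecules. One is the ketene, in which C7 is doubly bonded to C1 and C1 is doubly bonded to its oxygen. The other is cyclobutanecarbaldehyde, the same molecule in both members, whose aldehyde carbon C3 is doubly bonded to O6 and attached to the cyclobutane ring. On the right-hand side of each stands one molecule, the beta-lactone. Its lactone is a four-membered ring. That ring is built from C1, C7, C3 and O6, with C1 as the carbonyl carbon and the cyclobutyl group on C3. The right-hand side has two bonds that the left-hand side lacks, the same two in both members: C7-C3 and C1-O6. The double bonds of the left-hand side between these atoms are gone: C7-C1 drops to a single bond, and C3-O6 drops to a single bond. The changed group stands directly on C7, an atom whose bonds change, on both sides. On the left-hand side C7 is the ketene's end carbon; on the right-hand side it is the ring carbon between C1 and C3.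

Only the level changes; the reaction energies stay electronic and in the gas phase; a reaction energy is, for both members, the difference between the separate, relaxed molecules of the two sides, left-hand side subtracted from right-hand side; reactants and products keep the structures optimised at B3LYP-D3(BJ)/def2-SVP, at whichever level their energy is computed; which member has the lower, that is the more negative, reaction energy is said only for differences above 1.0 kcal/mol.

Taken at B3LYP-D3(BJ)/def2-SVP, the reaction energy is -35.5 kcal/mol in the methyl member's case and -45.7 kcal/mol in the fluoro member's; the fluoro member's reaction energy is the lower of the two, by 10.2 kcal/mol.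

The methyl member's reaction energy at B3LYP-D3(BJ)/def2-TZVP amounts to -28.8 kcal/mol, the fluoro member's to -39.4 kcal/mol; the two differ by 10.6 kcal/mol, with the fluoro member the lower.

On paper, the fluoro member's reaction forwards and the methyl member's backwards add up to an exchange, whose energy is the fluoro member's reaction energy less the methyl member's.

Putting B3LYP-D3(BJ)/def2-TZVP in place of B3LYP-D3(BJ)/def2-SVP shifts the methyl member's reaction energy by +6.7 kcal/mol and the fluoro member's by +6.3 kcal/mol: the difference goes from -10.2 kcal/mol to -10.6 kcal/mol, a change of 0.4 kcal/mol.

The count for this class covers 461 pairs built from 357 reactions: the median shift of a reaction energy is 6.2 kcal/mol in size, the median change of a difference 0.4 kcal/mol; eight in ten differences change by 1.1 kcal/mol or less; ranking is possible at B3LYP-D3(BJ)/def2-SVP for 393 pairs: at B3LYP-D3(BJ)/def2-TZVP the ranking comes out the same in 382, opposite in none, too close to call in 11; this pair was itself counted for the class.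

For one more pair from the class, the difference at B3LYP-D3(BJ)/def2-SVP is kept as the estimate at B3LYP-D3(BJ)/def2-TZVP, with 1.1 kcal/mol either way covering eight cases out of ten; of the 393 ranked pairs the ranking survives in 382; single reaction energies are shifted at least twice as much, 6.2 kcal/mol against 0.4 kcal/mol in the median; agreement between the two settings is counted; the accuracy of either level is a separate matter.

Carried over unchanged, this pair's difference would be off by 0.4 kcal/mol, within the 1.1 kcal/mol allowed; and the fluoro member keeps the lower reaction energy from B3LYP-D3(BJ)/def2-SVP to B3LYP-D3(BJ)/def2-TZVP.

How often such an estimate holds was counted on some computed cases of the class; for further cases it may hold less often.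

With the geometries unchanged, a better level, ωB97M-V/def2-TZVP, gives reaction energies of -36.0 kcal/mol for the methyl member and -46.4 kcal/mol for the fluoro member.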